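How much of the bond making and bond breaking is done at the top of this step, and how high does that top stand?

The reaction as drawn is `COC(=O)CC[N+:8]([B-:1](F)(F)[CH2:7][CH:6]=[CH2:4])=[CH2:3]>>COC(=O)CC[N:8]([B:1](F)F)[CH2:3][CH2:4][CH:6]=[CH2:7]`. The step drawn here, read from left to right, is a transfer of the allyl group from boron to the imine carbon within the adduct of an allylborane with an imine, over a ring of six, giving an aminoborane.

The drawing fixes the atoms to watch. Boron, B1, bears two fluorines, the allyl carbon C7 and the nitrogen N8; the formal charges are negative on B1 and positive on N8. N8 carries the chain that ends in the ester group and is doubly bonded to the methylene carbon C3. The allyl group runs from C7 through C6 to its terminal carbon, C4. The six atoms B1, C7, C6, C4, C3 and N8 make up the ring of the step.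

The changes can be read off both sides of the arrow. C4-C3 forms and C7-B1 breaks. C6-C7 rises to a double bond. C4-C6 drops to a single bond, and N8-C3 drops to a single bond. The product carries no formal charges, boron still bears its two fluorines, and C7 is now the terminal carbon of the alkene.

The drawing leaves several questions open. How long are the two reacting bonds at the saddle point? How far has each changed there? What becomes of the link between boron and nitrogen, which is drawn single on both sides? Does the charge on the receiving carbon shift?

The transition state has these six atoms in a chair, and its optimised structure has 2.08 Å for C4-C3 and 1.81 Å for C7-B1 at the transition state. The ends of the path frame these lengths, with C7-B1 measuring 1.64 Å at the reactant end of the path and C4-C3 measuring 1.54 Å at the product end of the path.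

The charges are IAO charges and the bond orders are of Wiberg's kind, in the IAO basis, at B3LYP-D3(BJ)/def2-SVP. In these terms the transition state has C4-C3 with a bond order of 0.44 at the transition state and C7-B1 with a bond order of 0.59. C4-C3 has made 43% of its change in bond order, and C7-B1 has made 30% of its change in bond order. The three bonds that are drawn with a changing order stand at C6-C7 with a bond order of 1.30, C4-C6 with a bond order of 1.47 and N8-C3 with a bond order of 1.40. The link between boron and nitrogen appears as B1-N8 with a bond order of 0.86. For the carbon receiving the allyl group, the calculation has C3 with a charge of -0.04 e at the reactant end of the path and C3 with a charge of -0.09 e at the transition state.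

Where, then, does this structure lie between reactant and product? On average the two forming and breaking bonds stand at 37% of their change in bond order. The path runs in one stage, and the saddle point is early.

The height of the step remains. What follows is electronic energy at PBE0-D3(BJ)/def2-SVP on geometries from B3LYP-D3(BJ)/def2-SVP in the gas phase, with each barrier counted from the reactant at its lowest located minimum, wherever nothing else is named. The climb to the saddle point comes out as a 4.0 kcal/mol barrier in electronic energy above the reactant at its lowest located minimum at PBE0-D3(BJ)/def2-SVP//B3LYP-D3(BJ)/def2-SVP in the gas phase. The step closes with a -23.3 kcal/mol reaction energy in electronic energy between the reactant and the product, each at its lowest located minimum at PBE0-D3(BJ)/def2-SVP//B3LYP-D3(BJ)/def2-SVP in the gas phase.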